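`C=C/[C:7](OCC)=[CH:5]\[CH:8]=[CH:9]/[CH3:1]`

The bond to be made is H1-C7 and the bond to be broken is H1-C1, in the step `C=C/[C:7](OCC)=[CH:5]\[CH:8]=[CH:9]/[CH3:1]>>C=C[C@@H:7](OCC)/[CH:5]=[CH:8]\[CH:9]=[CH2:1]`. As drawn, from left to right, this step is a [1,5]-sigmatropic hydrogen shift. H1 starts on the terminal methyl carbon C1 and ends on C7, the carbon that carries the ethoxy group and the vinyl group. In the same step, C1-C9 rises to a double bond, C8-C5 rises to a double bond, C9-C8 drops to a single bond and C5-C7 drops to a single bond. How high does the saddle point of this step stand above the reactant? What becomes of that number as one kind of energy replaces another? And where does the product lie against the reactant? The same saddle point carries several barrier values here, one for each kind of energy, so each value has to be named with its kind.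

A common footing comes ahead of any number: energies are given in electronic energy at ωB97M-V/def2-TZVP//B3LYP-D3(BJ)/def2-SVP in the gas phase and a barrier is counted from the reactant at its lowest located minimum, unless something else is named. The path from the reactant to the saddle point carries a 45.4 kcal/mol barrier at ωB97M-V/def2-TZVP//B3LYP-D3(BJ)/def2-SVP in the gas phase, in electronic energy, above the reactant at its lowest located minimum. Zero-point energy enters next, with a 42.2 kcal/mol barrier at ωB97M-V/def2-TZVP//B3LYP-D3(BJ)/def2-SVP in the gas phase, in electronic energy with zero-point energy, above the reactant at its lowest located minimum. The next kind is enthalpy, and the calculation places a 41.4 kcal/mol barrier at ωB97M-V/def2-TZVP//B3LYP-D3(BJ)/def2-SVP in the gas phase, in enthalpy, above the reactant at its lowest located minimum on the step. Free energy comes after that, and the harmonic treatment yields a 43.8 kcal/mol barrier at ωB97M-V/def2-TZVP//B3LYP-D3(BJ)/def2-SVP in the gas phase, in free energy (harmonic, 1 atm), above the reactant at its lowest located minimum. The treatment of low modes is the next choice, and the step then shows a 43.5 kcal/mol barrier at ωB97M-V/def2-TZVP//B3LYP-D3(BJ)/def2-SVP in the gas phase, in free energy (low modes after Grimme, 1 atm), above the reactant at its lowest located minimum.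

The standard state of a free energy names the reference at which each species is taken, and for a dissolved species that reference is a concentration. On the molar reference, the harmonic treatment yields a 43.8 kcal/mol barrier at ωB97M-V/def2-TZVP//B3LYP-D3(BJ)/def2-SVP in the gas phase, in free energy (harmonic, 1 M), above the reactant at its lowest located minimum. With the low modes treated after Grimme on that reference, the computed step has a 43.5 kcal/mol barrier at ωB97M-V/def2-TZVP//B3LYP-D3(BJ)/def2-SVP in the gas phase, in free energy (low modes after Grimme, 1 M), above the reactant at its lowest located minimum.

Where does the step lead? The step shows an 8.9 kcal/mol reaction energy at B3LYP-D3(BJ)/def2-SVP in the gas phase, in electronic energy, between the minima at the two ends of the path. The calculation gives a 5.7 kcal/mol reaction energy at ωB97M-V/def2-TZVP//B3LYP-D3(BJ)/def2-SVP in the gas phase, in electronic energy, between the minima at the two ends of the path.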